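The forecaster could see the two drawn structures, the list of bonds that change, and the level and medium of the calculation; no computed energy, length or charge was available to it. The reactant is `C=C([N:2]=C)/[C:3](C)=[CH:4]\N`, an open chain in which the imine nitrogen N2 and the amino-bearing carbon C4 are separated by two carbon atoms. The product is `C=C1[N+:2](=C)[C@@H:4](N)[C-:3]1C`. As drawn, the product contains a four-membered ring, carries a formal positive charge on N2 and a formal negative charge on C3, and keeps an exocyclic methylene group on the ring carbon between those two atoms. C4-N2 forms, and C3-C4 drops to a single bond. Nothing breaks.

From these structures the forecaster reasoned that the nitrogen lone pair would have to reach C4 at a compressed angle. It reasoned that the conjugated chain would have to twist and give up its delocalisation while the new bond was still weak. The forecaster argued that the charge-separated product would find no stabilisation from a surrounding medium, and that the methyl and amino groups would do little to help. In the forecaster's view C4 should be a poor electrophile and N2 a weak nucleophile. The forecaster concluded that the step would be strongly uphill, that the barrier would therefore be high, and that the transition state should lie late on the path. It expected the distance between C4 and N2 to be short there already.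

The geometry comes first. The optimised saddle point has a single imaginary frequency of 440i cm-1 and shows C4-N2 measuring 1.88 Å at the transition state, against C4-N2 measuring 1.54 Å at the product end of the path. On that distance, the blind forecast of 1.85 Å for C4-N2 at the transition state was 0.03 Å too short, which counts as a hit.

The energies need a convention: unless something else is named, an energy here is an electronic energy at ωB97M-V/def2-TZVP on geometries from B3LYP-D3(BJ)/def2-SVP in the gas phase, and a barrier is counted from the minimum at the reactant end of the path. The ring closure costs a 52.0 kcal/mol reaction energy in electronic energy between the minima at the two ends of the path at ωB97M-V/def2-TZVP//B3LYP-D3(BJ)/def2-SVP in the gas phase. For the climb to the saddle point the calculation finds a barrier of 60.0 kcal/mol in electronic energy above the minimum at the reactant end of the path at ωB97M-V/def2-TZVP//B3LYP-D3(BJ)/def2-SVP in the gas phase. The blind forecast of 44.0 kcal/mol for the barrier in electronic energy above the minimum at the reactant end of the path at ωB97M-V/def2-TZVP//B3LYP-D3(BJ)/def2-SVP in the gas phase was 16.0 kcal/mol too low.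

What remains is how far the bonding has come at the saddle point, and here a definition is required: by bond order is meant the Wiberg bond order in the IAO basis, by charge the IAO charge, at B3LYP-D3(BJ)/def2-SVP. The charges at the two atoms that join can be followed from the open chain onward. The reactant minimum has N2 with a charge of -0.23 e at the reactant end of the path and C4 with a charge of -0.01 e. The saddle point has N2 with a charge of -0.11 e at the transition state and C4 with a charge of 0.14 e. In the same structure there is a bond order of 0.49 for C4-N2, beside a bond order of 1.10 for C3-C4. In the computed path, along the path the bonds change in one stage, and C4-N2 has covered 59% of the way to its product bond order at the transition state. As to the position of the saddle point on the path, the blind forecast that the transition state would be late does not hold: the transition state is central.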